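How high is the barrier for this elimination, and how close can someone get who has only the structures to go on?

Let us begin with what the forecaster could see and what it could not. It had the reaction `C[C@@H:3]([CH2:9]C#N)[N+:5](C)(C)[O-:8]>>C/[CH:3]=[CH:9]\C#N.C[N:5](C)[OH:8]`, the bonds that change, the level, the medium and the question. It had no number from the calculation, neither an energy nor a distance. Look at the starting material with the same eyes: `C[C@@H:3]([CH2:9]C#N)[N+:5](C)(C)[O-:8]`. N5 bears a formal positive charge and carries two methyl groups, O8 with its formal negative charge, and C3. C3 carries a methyl group and is joined to C9, and C9 bears the cyano group and H9. In this step H9-O8 forms, H9-C9 breaks, C3-N5 breaks, and C9-C3 rises to a double bond. The products are `C/C=C\C#N` and `CN(C)O`. All of that was given, and the forecaster's work began from there.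

The forecaster pictured O8 as an internal base that would pluck H9 from C9 while C3-N5 broke in the same motion. It reasoned that the cyano group on C9 should acidify H9 and ease the breaking of H9-C9. It expected the proton transfer to run ahead of the cleavage of C3-N5. It thought that a plain case without the cyano group would need a taller barrier, and that the cyano group should trim it. The forecaster guessed one figure for the barrier from that comparison. For the hydrogen it expected a place roughly midway between C9 and O8 but biased toward O8. The forecaster concluded that an advanced proton transfer would balance a lagging cleavage, and that the transition state would be central.

Now let us walk through the calculation, starting with the geometry, one bond at a time. Two of the changing bonds meet at H9, as the drawn structures show, and those are the two to examine before anything else.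

Take the bond that forms. The calculation has an H9-O8 distance of 0.97 Å at the product end of the path and an H9-O8 distance of 1.17 Å at the transition state. The forecast of 1.22 Å for H9-O8 was 0.05 Å too long, which counts as a hit.

Next comes the carbon-hydrogen bond that breaks. The optimised structures have an H9-C9 distance of 1.11 Å at the reactant end of the path and an H9-C9 distance of 1.47 Å at the transition state. The forecast of 1.38 Å for H9-C9 was 0.09 Å too short, which counts as a hit.

The carbon-nitrogen bond is the third to look at. Here the path offers a C3-N5 distance of 1.55 Å at the reactant end of the path and a C3-N5 distance of 1.75 Å at the transition state. The four atoms on that side of the molecule are described by an angle H9-C9-C3-N5 of 16° at the transition state.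

Lengths alone cannot tell you how far each bond has travelled, so we need a second measure, and here is its definition: charges are IAO charges and bond orders are Wiberg bond orders in the IAO basis, at B3LYP-D3(BJ)/def2-SVP. The saddle region of the path has an H9-O8 bond order of 0.49 at the transition state, an H9-C9 bond order of 0.38 and a C3-N5 bond order of 0.66. The carbon-carbon link stands at a C9-C3 bond order of 1.14. The bond order of H9-C9 at the transition state, 0.38, is smaller than that of C3-N5, 0.66.

Put those on a common scale. H9-O8 has covered 56% of the way to its product bond order at the transition state, and H9-C9 has covered 58% of the way to its product bond order. C3-N5 has covered 25% of the way to its product bond order. The three forming and breaking bonds have made 46% of their change in bond order on average, and the calculation adds a synchronicity of 0.77 at the transition state. The blind forecast that the transition state would be central holds: the transition state is central.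

You may also ask about the sequence of events. Along the path the bonds change in one stage, and along the path H9-C9 changes before C3-N5. Along the path H9-C9 and H9-O8 change together.

Then look at the charges at the two ends of the hydrogen's journey, always comparing an atom with itself. The oxygen has a charge of -0.70 e on O8 at the reactant end of the path and a charge of -0.50 e on O8 at the transition state. The carbon it takes the hydrogen from has a charge of -0.30 e on C9 at the reactant end of the path and a charge of -0.42 e on C9 at the transition state. The travelling hydrogen has a charge of 0.21 e on H9 at the reactant end of the path and a charge of 0.27 e on H9 at the transition state.

That leaves your question about the height, and energies need their ground rules stated: what follows is electronic energy at ωB97M-V/def2-TZVP on geometries from B3LYP-D3(BJ)/def2-SVP in the gas phase wherever nothing else is named, with each barrier counted from the reactant at its lowest located minimum. For the overall change, the two sides differ by a 5.0 kcal/mol reaction energy in electronic energy between the separate, relaxed molecules of the two sides at ωB97M-V/def2-TZVP//B3LYP-D3(BJ)/def2-SVP in the gas phase.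

A continuum around the molecule is worth a glance as well. Going from the gas phase to the SMD (solvation model based on density) continuum model of acetonitrile at B3LYP-D3(BJ)/def2-SVP, in electronic energy, lowers the barrier, counted from the reactant at its lowest located minimum, by 1.2 kcal/mol. Going from the gas phase to the SMD (solvation model based on density) continuum model of toluene at B3LYP-D3(BJ)/def2-SVP, in electronic energy, moves the barrier, counted from the reactant at its lowest located minimum, by 0.9 kcal/mol, which counts as about the same.

Now for the barrier itself, compared across the functionals. On the geometries optimised at B3LYP-D3(BJ)/def2-SVP, the saddle point's and those of the minima on both sides, the barrier in electronic energy above the reactant at its lowest located minimum in the gas phase comes to 11.5 kcal/mol at B3LYP-D3(BJ)/def2-SVP, 16.0 kcal/mol at M06-2X/def2-TZVP, 10.6 kcal/mol at PBE0-D3(BJ)/def2-SVP, 16.0 kcal/mol at ωB97X-D/def2-TZVP and 16.3 kcal/mol at ωB97M-V/def2-TZVP. The blind forecast of 24.0 kcal/mol for the barrier in electronic energy above the reactant at its lowest located minimum at ωB97M-V/def2-TZVP//B3LYP-D3(BJ)/def2-SVP in the gas phase was 7.7 kcal/mol too high.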